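`[CH:4]#[N+:2][NH-:9].C[C:7]#[C:3]c1ccccc1Cl`

Take the ring of five reacting atoms at the saddle point, C4, N2, N9, C3 and C7, and find those atoms in the reaction as drawn: `[CH:4]#[N+:2][NH-:9].C[C:7]#[C:3]c1ccccc1Cl>>C[c:7]1[cH:4][n:2][nH:9][c:3]1-c1ccccc1Cl`. The step drawn here, read from left to right, is a 1,3-dipolar cycloaddition of a nitrile imine to an alkyne.

What can you read off the drawing? In the smaller reactant, N2 stands between C4 and N9. It carries the positive charge, N9 carries the negative charge and one hydrogen, and C4-N2 is drawn as a triple bond. In the alkyne, C7-C3 is the triple bond. C7 bears the methyl group and C3 bears the chlorinated benzene ring. Two bonds form: C4-C7 and N9-C3. Each of them joins an end of one reactant to an end of the other, so the product has a closed five-membered ring.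

The saddle point and the minima on both sides were optimised at B3LYP-D3(BJ)/def2-SVP, and every other level you meet today is a single point on those geometries. So what is open? How high is the barrier at each level, and how far apart do the levels put it? And what reaction energy does each level give?

Start with the convention: here the level is B3LYP-D3(BJ)/def2-SVP in the gas phase, energies are told in electronic energy and a barrier is measured from the separated molecules, save where something else is named. The calculation starts you off with a barrier of 6.7 kcal/mol above the separated molecules, in electronic energy at B3LYP-D3(BJ)/def2-SVP in the gas phase. What does the first single point bring? It brings a barrier of 9.4 kcal/mol above the separated molecules, in electronic energy at B3LYP-D3(BJ)/def2-TZVP//B3LYP-D3(BJ)/def2-SVP in the gas phase. Now a second functional enters, and its first single point yields a barrier of 10.0 kcal/mol above the separated molecules, in electronic energy at ωB97X-D/def2-SVP//B3LYP-D3(BJ)/def2-SVP in the gas phase. With another basis set, that functional gives a barrier of 12.8 kcal/mol above the separated molecules, in electronic energy at ωB97X-D/def2-TZVP//B3LYP-D3(BJ)/def2-SVP in the gas phase. Its third basis set completes the series with a barrier of 11.0 kcal/mol above the separated molecules, in electronic energy at ωB97X-D/6-311+G(d,p)//B3LYP-D3(BJ)/def2-SVP in the gas phase.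

Now look at the two ends of the step, reactants and product. The opening entry here is a reaction energy that comes to -106.1 kcal/mol between the separate, relaxed molecules of the two sides, in electronic energy at B3LYP-D3(BJ)/def2-SVP in the gas phase. The first single point assigns a reaction energy that comes to -97.3 kcal/mol between the separate, relaxed molecules of the two sides, in electronic energy at B3LYP-D3(BJ)/def2-TZVP//B3LYP-D3(BJ)/def2-SVP in the gas phase. With the second functional you read a reaction energy that comes to -114.6 kcal/mol between the separate, relaxed molecules of the two sides, in electronic energy at ωB97X-D/def2-SVP//B3LYP-D3(BJ)/def2-SVP in the gas phase. Its next basis set gives a reaction energy that comes to -106.0 kcal/mol between the separate, relaxed molecules of the two sides, in electronic energy at ωB97X-D/def2-TZVP//B3LYP-D3(BJ)/def2-SVP in the gas phase. The series closes with a reaction energy that comes to -107.8 kcal/mol between the separate, relaxed molecules of the two sides, in electronic energy at ωB97X-D/6-311+G(d,p)//B3LYP-D3(BJ)/def2-SVP in the gas phase.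

How far does each barrier stand from the one at the geometry's own level? Go through the single points once more, in the same order. For the first of them, from B3LYP-D3(BJ)/def2-SVP to B3LYP-D3(BJ)/def2-TZVP//B3LYP-D3(BJ)/def2-SVP the barrier, counted from the separated molecules, rises by 2.7 kcal/mol; both barriers are in electronic energy in the gas phase. Turn to the second functional, and from B3LYP-D3(BJ)/def2-SVP to ωB97X-D/def2-SVP//B3LYP-D3(BJ)/def2-SVP the barrier, counted from the separated molecules, rises by 3.3 kcal/mol; both barriers are in electronic energy in the gas phase. With its next basis set, from B3LYP-D3(BJ)/def2-SVP to ωB97X-D/def2-TZVP//B3LYP-D3(BJ)/def2-SVP the barrier, counted from the separated molecules, rises by 6.1 kcal/mol; both barriers are in electronic energy in the gas phase. And for the final entry, from B3LYP-D3(BJ)/def2-SVP to ωB97X-D/6-311+G(d,p)//B3LYP-D3(BJ)/def2-SVP the barrier, counted from the separated molecules, rises by 4.3 kcal/mol; both barriers are in electronic energy in the gas phase.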